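I read the drawing and commit to what it shows. `CC(C)(Oc1ccccc1)[CH:8]=[O+:2][BH3-:9]>>CC(C)(Oc1ccccc1)[CH2:8][O:2][BH2:9]` On the left, C8 carries one hydrogen and a double bond to O2. Next to C8 stands a carbon with two methyl groups and a phenoxy group. The phenoxy group holds a six-membered benzene ring, joined through its oxygen to that carbon. O2 sits between C8 and B9 and carries a formal plus charge. B9 carries a formal minus charge and three hydrogens, and H9 is one of them. On the right, the former H9 sits on C8, O2 and B9 carry formal charges no longer, and B9 keeps two hydrogens. The methyl groups and the phenoxy group stand as they stood on the left, so I set them aside.

The step drawn here, read from left to right, is a hydride shift from boron to carbon in the Lewis adduct of a borane and a carbonyl compound.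

Now the bonds. H9-C8 forms. B9-H9 breaks. C8-O2 drops to a single bond. So H9 is the atom I follow. It starts on B9 and ends on C8, and O2 links those two atoms.

I fix my conventions now, ahead of any number. Unless something else is named, an energy here is an electronic energy at B3LYP-D3(BJ)/def2-SVP in the gas phase and a barrier is counted from the minimum at the reactant end of the path. By bond order is meant the Wiberg bond order in the IAO basis. Along the path the bonds change in one stage.

Where does the transition state lie on the stretch? 17% of the stretch of the path in which the bonds change lies before the transition state.

How far have the bond changes come there? Judged by how far the bond changes have come at the transition state, 14% on average (under 40% early, over 60% late), the transition state is early; the per cent of the stretch says where it lies on the way, which is another measure.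

How high is that transition state? The climb comes out as a 16.2 kcal/mol barrier at B3LYP-D3(BJ)/def2-SVP in the gas phase, in electronic energy, above the minimum at the reactant end of the path. Beside it stands a 15.0 kcal/mol barrier at ωB97M-V/def2-TZVP//B3LYP-D3(BJ)/def2-SVP in the gas phase, in electronic energy, above the minimum at the reactant end of the path.

Now I follow H9 along the path, with my eye on its distances to C8 and to B9. 24% into the stretch of the path in which the bonds change, the electronic energy at B3LYP-D3(BJ)/def2-SVP in the gas phase stands at 15.8 kcal/mol above the minimum at the reactant end of the path; H9-C8 is 1.86 Å long (bond order 0.16), B9-H9 is 1.27 Å long (0.75).

I stay with H9 and read H9-C8 and B9-H9 once more. 99% into that stretch the energy stands at -12.8 kcal/mol; H9-C8 is 1.12 Å long (bond order 0.88), B9-H9 is 2.01 Å long (0.04).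

The point at 99% of that stretch is not the path's end: its energy stands 25.0 kcal/mol above the minimum at the product end of the path. The whole step comes out at a -37.8 kcal/mol reaction energy at B3LYP-D3(BJ)/def2-SVP in the gas phase, in electronic energy, between the minima at the two ends of the path.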